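In the drawn structure `N#Cc1cccc([C@@H:7]2[CH2:9][C:2](=O)[O:8]2)c1`, each reacting atom carries something different. C7 bears one hydrogen and the aryl ring, whose cyano group stands meta to it. C9 is a methylene carbon. C2 is a carbonyl carbon with its exocyclic oxygen, and O8 is the ring oxygen that links C2 back to C7.

The ring holds four atoms, so it can be cut across in two ways, and each cut removes two opposite bonds. One cut is the loss of a ketene: C9-C7 and O8-C2 break, C9-C2 rises to a double bond and C7-O8 rises to a double bond. Its fragments are `N#Cc1cccc([CH:7]=[O:8])c1`, an aldehyde, and the ketene `[CH2:9]=[C:2]=O`. The other cut is the loss of carbon dioxide: C9-C2 and C7-O8 break, C9-C7 rises to a double bond and O8-C2 rises to a double bond. Its fragments are `[CH2:9]=[CH:7]c1cccc(C#N)c1`, a styrene bearing the same cyano group, and `O=[C:2]=[O:8]`. Both cuts keep the exocyclic oxygen on C2, and the aryl ring stays on C7. The difference lies in the partner of C7, which leaves with O8 in one cut and with C9 in the other.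

From the structures alone, one would expect the two cuts to differ in kind. The forecaster reasoned that the carbon dioxide path would have a strongly polarized transition state. It reasoned that positive character developing at C7 would be delocalized by the attached aryl ring. The meta cyano group was thought to act by induction alone. Carbon dioxide was thought to be an exceptionally stable departing fragment. For the ketene path the forecaster argued that a strong benzylic carbon-carbon bond and the ester carbon-oxygen bond would have to break. The forecaster judged ketene to be a much less stable product than carbon dioxide. It thought that no charge pattern on this path could be stabilized by the aryl ring in the same way. The forecaster expected that the loss of carbon dioxide path would have the lower barrier, and it guessed a size for the gap.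

Unless something else is named, an energy here is an electronic energy at ωB97M-V/def2-TZVP on geometries from B3LYP-D3(BJ)/def2-SVP in the gas phase, and a barrier is counted from the reactant at its lowest located minimum. As to the ordering of the two barriers, the blind forecast that the loss of carbon dioxide path would have the lower barrier holds: the barrier in electronic energy above the reactant at its lowest located minimum at ωB97M-V/def2-TZVP//B3LYP-D3(BJ)/def2-SVP in the gas phase on the loss of a ketene path, 54.3 kcal/mol, is higher than that on the loss of carbon dioxide path, 40.9 kcal/mol. The blind forecast of 10.0 kcal/mol for the gap by which the loss of carbon dioxide path would lie below the other, both barriers taken in electronic energy above the reactant at its lowest located minimum at ωB97M-V/def2-TZVP//B3LYP-D3(BJ)/def2-SVP in the gas phase, came out 3.4 kcal/mol too small.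

The saddle points themselves come next, and with them the measures of bond change. By bond order is meant the Wiberg bond order in the IAO basis, by charge the IAO charge, at B3LYP-D3(BJ)/def2-SVP. The optimised structure has lengths of 2.41 Å for C9-C7 and 1.63 Å for O8-C2 at the transition state of the loss of a ketene path. At the transition state of the loss of a ketene path, C9-C7 is further along than O8-C2. The companion saddle point has lengths of 1.74 Å for C9-C2 and 2.22 Å for C7-O8 at the transition state of the loss of carbon dioxide path. C7-O8 is further along than C9-C2 at the transition state of the loss of carbon dioxide path. Seen along the reaction path, the transition state is central in both paths.

With both saddle points described, the two heights can be set against each other directly. In the calculation, the barrier in electronic energy above the reactant at its lowest located minimum at ωB97M-V/def2-TZVP//B3LYP-D3(BJ)/def2-SVP in the gas phase of the loss of carbon dioxide path lies 13.4 kcal/mol below that of the loss of a ketene path. The loss of carbon dioxide path is favoured over the loss of a ketene path, of the paths computed. Beside these stands a second pair of values: the barrier in electronic energy above the reactant at its lowest located minimum at B3LYP-D3(BJ)/def2-SVP in the gas phase on the loss of a ketene path, 47.2 kcal/mol, is higher than that on the loss of carbon dioxide path, 34.2 kcal/mol. For the two product sides, the reaction energy in electronic energy between the separate, relaxed molecules of the two sides at ωB97M-V/def2-TZVP//B3LYP-D3(BJ)/def2-SVP in the gas phase on the loss of a ketene path, 28.5 kcal/mol, is higher than that on the loss of carbon dioxide path, -10.3 kcal/mol.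

What remains is how charge is shared over the four ring atoms at the two saddle points. At the methylene carbon, the charge on C9 at the transition state of the loss of a ketene path, -0.46 e, is more negative than that at the transition state of the loss of carbon dioxide path, -0.37 e. The ring oxygen gives a second contrast: the charge on O8 at the transition state of the loss of a ketene path, -0.35 e, is more positive than that at the transition state of the loss of carbon dioxide path, -0.52 e. For the carbonyl carbon, the charge on C2 at the transition state of the loss of carbon dioxide path, 0.57 e, is more positive than that at the transition state of the loss of a ketene path, 0.45 e. At the benzylic carbon, the charge on C7 at the transition state of the loss of carbon dioxide path, 0.08 e, is more negative than that at the transition state of the loss of a ketene path, 0.19 e.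

Does the charge on C7 at the transition state go along with the barrier here?

In this pair the lower barrier in electronic energy above the reactant at its lowest located minimum at ωB97M-V/def2-TZVP//B3LYP-D3(BJ)/def2-SVP in the gas phase goes with the less positive charge on C7 at the transition state.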